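A: Start with `C=[CH:3][CH2:9][O:5][N:1](C)[NH2:4]` as drawn. O5 links the allylic methylene C9 to N1, and N1 bears a methyl group and the amino nitrogen N4, which holds H4. C9 is bonded to the vinylic carbon C3.

B: And the products are `C=O`, `[H]/N=N/C` and `C=C`. Which bonds have to go?

A: Three break: N4-H4, N1-O5 and C9-C3. One forms, C3-H4. That hands the hydrogen of the amino group to the vinyl carbon.

B: The drawn products also show two new double bonds.

A: Yes. C9-O5 rises to a double bond in the aldehyde. N1-N4 rises to a double bond in the diazene.

B: Trace the reacting atoms for me.

A: H4, N4, N1, O5, C9, C3 and back to H4. At the saddle point the reacting atoms form a ring of six atoms.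

B: Three bonds are given up and three fragments come out. How high is the barrier, and how far does the number depend on the level at which it is evaluated?

A: The convention comes before any energy: the level is B3LYP-D3(BJ)/def2-SVP in the gas phase and the energies are given in electronic energy, unless something else is named; a barrier is counted from the minimum at the reactant end of the path. The other levels are single points on those optimised structures.

B: Then the geometry's own level to begin with.

A: For the fragmentation the calculation finds a barrier of 48.9 kcal/mol in electronic energy above the minimum at the reactant end of the path at B3LYP-D3(BJ)/def2-SVP in the gas phase.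

B: And what of the level whose name lacks the dispersion term?

A: There the result is a barrier of 49.6 kcal/mol in electronic energy above the minimum at the reactant end of the path at B3LYP/def2-SVP//B3LYP-D3(BJ)/def2-SVP in the gas phase.

B: The remaining level?

A: It gives a barrier of 58.7 kcal/mol in electronic energy above the minimum at the reactant end of the path at ωB97M-V/def2-TZVP//B3LYP-D3(BJ)/def2-SVP in the gas phase.

B: What separates the two ends of the path?

A: At the geometry's own level there is a reaction energy of -0.7 kcal/mol in electronic energy between the minima at the two ends of the path at B3LYP-D3(BJ)/def2-SVP in the gas phase. Next comes a reaction energy of -3.3 kcal/mol in electronic energy between the minima at the two ends of the path at B3LYP/def2-SVP//B3LYP-D3(BJ)/def2-SVP in the gas phase. The remaining single point yields a reaction energy of -1.8 kcal/mol in electronic energy between the minima at the two ends of the path at ωB97M-V/def2-TZVP//B3LYP-D3(BJ)/def2-SVP in the gas phase.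

B: Now the shifts of the barrier against the geometry's own level, in the same order.

A: In electronic energy in the gas phase, the change from B3LYP-D3(BJ)/def2-SVP to B3LYP/def2-SVP//B3LYP-D3(BJ)/def2-SVP moves the barrier, counted from the minimum at the reactant end of the path, by 0.6 kcal/mol, which counts as about the same.

B: And the other one?

A: In electronic energy in the gas phase, the change from B3LYP-D3(BJ)/def2-SVP to ωB97M-V/def2-TZVP//B3LYP-D3(BJ)/def2-SVP raises the barrier, counted from the minimum at the reactant end of the path, by 9.7 kcal/mol.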